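The bonds to be made and broken are read from the step as drawn: `Cl[C:5]1=[CH:6]C[CH:1]=[CH:3]1.N#C[C:2]#[CH:7]>>N#C[C:2]1=[CH:7][C@@H:6]2C[C@H:1]1[CH:3]=[C:5]2Cl`. As drawn, from left to right, this step is a Diels-Alder reaction with an alkyne as the dienophile.

Two bonds form, and each joins one molecule to the other. C6-C7 links a diene terminus to the alkyne carbon that bears hydrogen, and C1-C2 links the other diene terminus to the alkyne carbon that bears the cyano group. On the left, the diene is `Cl[C:5]1=[CH:6]C[CH:1]=[CH:3]1`, a five-membered carbon ring whose double bonds are C6-C5 and C3-C1, with a methylene carbon lying between C6 and C1. The chlorine stands on C5, an inner carbon of the diene. The dienophile is `[CH:7]#[C:2]C#N`, whose triple bond is C7-C2. On the right stands one molecule, `N#C[C:2]1=[CH:7][C@@H:6]2C[C@H:1]1[CH:3]=[C:5]2Cl`, a bicyclic compound in which the methylene carbon bridges C6 and C1. No pair of bonded atoms comes apart in this step. C6-C5 drops to a single bond, and C3-C1 drops to a single bond. C5-C3 rises to a double bond, and C7-C2 drops to a double bond. The new six-membered ring contains C6, C5, C3, C1, C2 and C7. As drawn, C6 and C1 are stereocentres in the product.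

The level is B3LYP-D3(BJ)/def2-SVP in the gas phase, for geometries and harmonic frequencies too; each reaction energy is the difference between the separate, relaxed molecules of the two sides: what the product side has, less what the reactant side has; the class is one in which two molecules become one. For this step the calculation gives a reaction energy of -38.5 kcal/mol in electronic energy and of -33.6 kcal/mol with zero-point energy: its correction is +4.9 kcal/mol. Zero-point energy is what vibrations hold even at absolute zero; one molecule made from two has more vibrations than the two had together. Across all classes, over 22,029 computed steps in which two molecules become one (none larger than 28 non-hydrogen atoms), the median of the corrections is +4.5 kcal/mol and four in five fall between +3.4 kcal/mol and +5.6 kcal/mol; for a step whose class is not counted, that gives: electronic reaction energy plus 4.5 kcal/mol, margin 1.1 kcal/mol. That margin comes from the classes counted, most of them cycloadditions, and holds less often outside them. For the 121 steps counted in this class alone the correction has a median of +4.5 kcal/mol and spans +3.7 kcal/mol to +5.2 kcal/mol in four cases of five; the step told here stands inside that range. On a further step of the class the estimate of the reaction energy with zero-point energy is its electronic reaction energy plus 4.5 kcal/mol, give or take 0.8 kcal/mol, as far as that range reaches from the median; such a margin covers the correction alone and says nothing of how accurate either reaction energy is. On this step, by the count of molecules alone, -38.5 kcal/mol plus 4.5 kcal/mol gives -34.0 kcal/mol, 0.4 kcal/mol from the computed -33.6 kcal/mol: inside the count's margin of 1.1 kcal/mol. With the class known, -38.5 kcal/mol plus 4.5 kcal/mol comes to -34.0 kcal/mol, which leaves 0.4 kcal/mol to the computed -33.6 kcal/mol, inside the class's margin of 0.8 kcal/mol; the two estimates are equally close.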